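Here is an aryl palladium complex holding methyl acrylate: `[Pd:4]<-1([Br:3])([c:1]2ccc3c(c2)oc(cc3CSC(=S)N2CCCC2)=O)(<-[CH2:2]=[CH:6]1C(OC)=O)<-[P:5](C1CCCCC1)(C1CCCCC1)C1CCCCC1>>[Pd:4]<-12(<-[P:5](C3CCCCC3)(C3CCCCC3)C3CCCCC3)(<-[c:1]3(ccc4c(oc(cc4CSC(=S)N4CCCC4)=O)[cH]31)[CH2:2][C@H:6]2C(OC)=O)[Br:3]`. Begin at the pyrrolidine ring and walk along the drawing with your finger. Its nitrogen carries a dithiocarbamate group, and the sulfur of that group leads through a methylene onto the lactone ring of a coumarin. Cross to the fused benzene ring and you reach C1, bonded to Pd4. What else sits on the metal? The ligands of Pd4 at the start include tricyclohexylphosphine and bromide. The remaining partner is the alkene C2-C6, with a methyl ester on C6 and hydrogens alone on C2. What happens to these partners? The step is the shift of an aryl carbon from palladium to a bound alkene. As drawn, C1-C2 forms, Pd4-C2 breaks and Pd4-C1 loosens. Behind the energies and geometries stands a neural network potential, OrbMol v2. Where do the ligands stand? At the start C1 stands across Pd4 from Br3, at the end C6 from P5, and no rearranged form was computed. And the alkene? At the start the alkene already lies in the plane of the other ligands, and the cost of turning it from an upright form is not counted. What holds the metal at the end? The ring that moved stays on Pd4 at the end, side-on through C1 and its neighbour.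

The forecaster was given the structures, the type of step, the method and a remark on the start, but no number. The forecaster saw a neutral metal centre with a strongly donating phosphine and an alkene needing little turning, and placed the cost chiefly in the bond changes at the saddle point. The forecaster reasoned that the ester left the alkene electron-poor, which marked C2, the unsubstituted end, as the natural site of attack by the aryl group, with the metal ending on C6. The phosphine was thought to weaken the hold of the alkene, and its bulk to favour the compressed shift, and both pulled the barrier down. Against that, a neutral bromide complex was less electrophilic than a cationic one, and back-donation into the acceptor alkene steadied the start, which left the forecaster at a middling barrier, with the remote coumarin and dithiocarbamate groups counting for little. For the whole step, the forecaster weighed an alkene pi bond and a side-on hold traded for a carbon-carbon sigma bond, with the contact to the ring recovering part of the penalty for the vacant site. The forming bond was pictured as early to central at the saddle point, and the bond from the metal to C1 as only slightly stretched, as C1 moved while still bonded to the metal.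

Keep the forecast beside you as you go through the distances. Take the forming bond first. In the reactant form C1-C2 is 2.68 Å, at the saddle point 1.96 Å, in the product form 1.51 Å. For C1-C2 at the saddle point the forecast stood at 2.05 Å, 0.09 Å too long. What about the metal and the moving carbon? Pd4-C1 goes from 2.00 Å in the reactant form to 2.10 Å in the transition structure. The guess of 2.09 Å for Pd4-C1 at the transition state proved 0.01 Å too short. What does C2 do on the metal? Pd4-C2 is 2.42 Å in the reactant form, 2.32 Å at the saddle point and 2.76 Å in the product form. And the alkene's own bond? C6-C2 is 1.35 Å in the reactant form, 1.42 Å at the saddle point and 1.52 Å in the product form. Pd4-C6 passes from 2.13 Å at the saddle point to 2.07 Å in the product form. What of the ligands that stay put? Pd4-P5 is 2.37 Å at the saddle point, against 2.32 Å in the reactant form and 2.43 Å in the product form. Pd4-Br3 stands at 2.48 Å at the saddle, against 2.55 Å in the reactant form and 2.44 Å in the product form. In the reactant form the angle C1-Pd4-C6 is 106°, at the transition state 89°. OrbMol v2 approximates ωB97M-V/def2-TZVPD, and a small network taught at this level on similar steps corrected the electronic energies. Now, what does the step cost? Energies are gas-phase electronic energy, counted from the starting minimum. The step has to cross an 11.8 kcal/mol barrier. A single initial conformer lies behind the barrier. The forecast of 15.0 kcal/mol for the barrier was 3.2 kcal/mol too high. And the balance of the whole step? The end lies 11.0 kcal/mol below the start. For the end minus the start the forecast came to -14.0 kcal/mol, 3.0 kcal/mol too low.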